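In `C[C:9]([C-:5](C#N)[N+:1](c1cccc([N+](=O)[O-])c1)=[CH2:7])=[O:8]>>C[C:9]1=[C:5](C#N)[N:1](c2cccc([N+](=O)[O-])c2)[CH2:7][O:8]1`, what does the aryl group on N1 do to the barrier? The reactant `[CH2:7]=[N+:1](c1cccc([N+](=O)[O-])c1)[C-:5](C#N)[C:9](C)=[O:8]` carries a 3-nitrophenyl group on N1. Its counterpart `[CH2:7]=[N+:1](c1ccccc1Cl)[C-:5](C#N)[C:9](C)=[O:8]` carries a 2-chlorophenyl group there and is otherwise the same molecule. Both have a methylene end, C7, double-bonded to N1, and C5 bears a cyano group and an acetyl group whose carbonyl carbon is C9 and whose oxygen is O8. In the drawing, O8 reaches across to C7 and C7-O8 forms. C9-O8 drops to a single bond, C5-C9 rises to a double bond, and N1-C7 drops to a single bond. The product is a five-membered ring holding one oxygen and one nitrogen.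

The varied group stands on N1, an atom of the new ring, directly bonded to C7. The aryl ring itself makes and breaks nothing. Its substituent differs in kind and in place: the chlorine is attached at the second ring position and the nitro group at the third, counted from the carbon bonded to N1.

Three things are open. How high is the barrier in each member? How long is the forming bond at each transition state? Where does each step end?

What follows is electronic energy at ωB97M-V/def2-TZVP on geometries from B3LYP-D3(BJ)/def2-SVP in the gas phase, with each barrier counted from the reactant at its lowest located minimum, wherever nothing else is named. In the calculation, going from the 2-chlorophenyl member to the 3-nitrophenyl member lowers the barrier in electronic energy above the reactant at its lowest located minimum at ωB97M-V/def2-TZVP//B3LYP-D3(BJ)/def2-SVP in the gas phase by 1.7 kcal/mol, from 5.8 kcal/mol to 4.1 kcal/mol.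

The group stands next to C7. The bond to ask about now is C7-O8, the one that closes the ring. At the saddle points of the pair, C7-O8 at the transition state of the 2-chlorophenyl member, 2.12 Å, and that bond at the transition state of the 3-nitrophenyl member, 2.11 Å, are about the same.

By bond order is meant the Wiberg bond order in the IAO basis, at B3LYP-D3(BJ)/def2-SVP. How far along the path does each saddle point lie? For this pair, the transition state is early in both members.

Each path then runs on to its ring, `CC1=C(C#N)N(c2cccc([N+](=O)[O-])c2)CO1` for the 3-nitrophenyl member and `CC1=C(C#N)N(c2ccccc2Cl)CO1` for the 2-chlorophenyl member. For these two end points, the reaction energy in electronic energy between the reactant and the product, each at its lowest located minimum at ωB97M-V/def2-TZVP//B3LYP-D3(BJ)/def2-SVP in the gas phase for the 2-chlorophenyl member, -14.5 kcal/mol, and that for the 3-nitrophenyl member, -13.8 kcal/mol, are about the same.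

One question remains: how far does the effect on the barrier hang on the method?

The barrier in electronic energy above the reactant at its lowest located minimum at B3LYP-D3(BJ)/def2-SVP in the gas phase for the 2-chlorophenyl member, 7.1 kcal/mol, is higher than that for the 3-nitrophenyl member, 5.2 kcal/mol.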